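Tetrazole notes. Start at the reactant end, with nothing broken yet: `COCc1ccccc1-[n:4]1[n:8][n:9][c:5](C)[n:7]1`. The ring has five atoms, N4, N8, N9, C5 and N7, which makes four nitrogens and one carbon. N4 carries the benzene ring, and that benzene ring has a methoxymethyl group on the carbon next to the one joined to N4. C5 carries a methyl group. N4 is bonded to N8 and N7, C5 to N9 and N7, and N8 to N9, so the ring closes.

The step as drawn, labels kept: `COCc1ccccc1-[n:4]1[n:8][n:9][c:5](C)[n:7]1>>COCc1ccccc1[N-:4][N+:7]#[C:5]C.[N:8]#[N:9]`. As drawn, from left to right, this step is a loss of dinitrogen from a 2,5-disubstituted tetrazole to a nitrile imine.

Now read the two sides against each other. Two bonds break, C5-N9 and N4-N8. N8 and N9 leave the ring as a pair, and they are the dinitrogen on the right. What remains on the benzene ring is an open chain: N4, then N7, then C5, with the methyl group on C5. For the vocabulary of these notes, by bond order is meant the Wiberg bond order in the IAO basis, by charge the IAO charge. On the right N4 bears a formal negative charge and N7 a formal positive one, and N7 and C5 are drawn with a triple bond, as are N8 and N9. The methoxymethyl group and the methyl group come through as drawn.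

Three things are open: the height of the climb, the place of the transition state, and how the two breaking bonds share the work. A note on energies: what follows is electronic energy at B3LYP-D3(BJ)/def2-SVP in the gas phase wherever nothing else is named, with each barrier counted from the minimum at the reactant end of the path.

Now the path itself, with the eyes on C5-N9 and N4-N8: 49% into the stretch of the path in which the bonds change, the electronic energy at B3LYP-D3(BJ)/def2-SVP in the gas phase stands at 34.4 kcal/mol above the minimum at the reactant end of the path; C5-N9 is 1.56 Å long (bond order 0.84), N4-N8 is 2.13 Å long (0.43).

Where does the transition state lie? The transition state lies at 60% of the stretch of the path in which the bonds change.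

How high does that saddle point stand? The calculation assigns the step a 37.1 kcal/mol barrier in electronic energy above the minimum at the reactant end of the path at B3LYP-D3(BJ)/def2-SVP in the gas phase. Right beside it stands a 45.2 kcal/mol barrier in electronic energy above the minimum at the reactant end of the path at ωB97M-V/def2-TZVP//B3LYP-D3(BJ)/def2-SVP in the gas phase.

The path runs in one stage.

Do C5-N9 and N4-N8 change together, or one after the other? Along the path C5-N9 lags behind N4-N8. Bond by bond, N4-N8 is half changed at 31% of the stretch of the path in which the bonds change, and C5-N9 is half changed at 55% of that stretch.

How far have the two breaking bonds moved by the transition state, counted in bond order? The two breaking bonds have made 67% of their change in bond order at the transition state, on average: by that measure (under 40% early, over 60% late) it is late; where it lies on the way, in per cent of the stretch, is another measure.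

Look at C5-N9 and N4-N8 once more: 99% into the stretch of the path in which the bonds change, the electronic energy at B3LYP-D3(BJ)/def2-SVP in the gas phase stands at 23.9 kcal/mol above the minimum at the reactant end of the path; C5-N9 is 2.43 Å long (bond order 0.07), N4-N8 is 2.52 Å long (0.07).

At 99% of that stretch the path is not yet at its end: the energy there lies 7.7 kcal/mol above the minimum at the product end of the path. For the whole step the calculation gives a reaction energy in electronic energy between the minima at the two ends of the path at B3LYP-D3(BJ)/def2-SVP in the gas phase that comes to 16.2 kcal/mol.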